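The forecaster could see the drawn structures and the bonds that change, and it could see no number of the calculation. The step as drawn is `CC(C)(C)[N+:5](=[CH2:6])[O-:8].C1CC1[C:2]#[CH:9]>>CC(C)(C)[N:5]1[CH2:6][C:2](C2CC2)=[CH:9][O:8]1`.

As drawn, from left to right, this step is a 1,3-dipolar cycloaddition of a nitrone to an alkyne.

What does the drawing say about the reacting atoms? Partner A is `[CH2:6]=[N+:5]([O-:8])C(C)(C)C`, which bears N5, C6 and O8, and partner B is `[CH:9]#[C:2]C1CC1`, which bears C2 and C9. Partner A carries a tert-butyl group on N5. Partner B carries a cyclopropyl group on C2, and C9 is the terminal carbon with its hydrogen. Two bonds form, C6-C2 and O8-C9, and the product has a ring of five atoms. C6-N5 drops to a single bond in that ring, and C2-C9 drops from a triple to a double bond.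

How high should the barrier be? The forecaster reasoned that the tert-butyl group on N5 would add somewhat to the barrier. It also reasoned that a group of this type on a terminal alkyne should favour oxygen at the substituted carbon, and that this step should pay for sending O8 to the bare C9. It expected a barrier somewhat above that of the other regioisomer, and it guessed a figure for that climb.

How long should the new bonds be at the saddle point? The forecaster argued that the cyclopropyl group would slow the contact at C2. It expected C6-C2 and O8-C9 to be of similar length, with C6-C2 marginally shorter.

What should the saddle point look like as a whole? The forecaster reasoned that so strongly exothermic a ring closure would reach it with both bonds still long. It expected a transition state neither early nor late but central.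

Now the energies. The level is ωB97M-V/def2-TZVP//B3LYP-D3(BJ)/def2-SVP in the gas phase, the energies are given in free energy (harmonic, 1 M) and a barrier is counted from the complex of the two partners, unless something else is named. In the calculation, keeping the structures of the saddle point and of the minima on both sides as B3LYP-D3(BJ)/def2-SVP gave them, the barrier in free energy (harmonic, 1 M) above the complex of the two partners in the gas phase is 21.0 kcal/mol at B3LYP-D3(BJ)/def2-SVP, 24.5 kcal/mol at B3LYP/6-31G(d), 19.3 kcal/mol at PBE0-D3(BJ)/def2-SVP, 25.4 kcal/mol at ωB97X-D/def2-TZVP and 23.9 kcal/mol at ωB97M-V/def2-TZVP. The blind forecast of 20.0 kcal/mol for the barrier in free energy (harmonic, 1 M) above the complex of the two partners at ωB97M-V/def2-TZVP//B3LYP-D3(BJ)/def2-SVP in the gas phase was 3.9 kcal/mol too low.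

Where does the path end? Past the saddle point comes a reaction energy of -36.4 kcal/mol at ωB97M-V/def2-TZVP//B3LYP-D3(BJ)/def2-SVP in the gas phase, in free energy (harmonic, 1 M), between the minima at the two ends of the path.

What kind of point is the saddle itself? The computed structure has a single imaginary frequency of 417i cm-1, and along the path the bonds change in one stage.

Next, the two contacts in that structure. The optimised geometry has C6-C2 measuring 2.17 Å at the transition state. The forecast of 2.18 Å for C6-C2 was 0.01 Å too long, which counts as a hit. The same geometry has O8-C9 measuring 2.09 Å. The forecast of 2.22 Å for O8-C9 was 0.13 Å too long, which counts as a hit. But the guess that C6-C2 would be marginally shorter does not hold: O8-C9 is the shorter contact. The path closes with C6-C2 measuring 1.51 Å at the product end of the path and O8-C9 measuring 1.35 Å.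

How do the stretches share the motion across the saddle? Of the stretching of the two forming bonds in the imaginary mode, C6-C2 makes up 62%.

What do the frontier orbitals of the two partners look like? For the first of them the calculation places the HOMO of partner A at -6.0 eV at B3LYP-D3(BJ)/def2-SVP and the LUMO of partner A at -0.6 eV at B3LYP-D3(BJ)/def2-SVP. For the other it places the HOMO of partner B at -6.8 eV at B3LYP-D3(BJ)/def2-SVP and the LUMO of partner B at 0.9 eV at B3LYP-D3(BJ)/def2-SVP. Across the pair, the gap from the HOMO of partner A to the LUMO of partner B at B3LYP-D3(BJ)/def2-SVP, 6.9 eV, is larger than the gap from the HOMO of partner B to the LUMO of partner A at B3LYP-D3(BJ)/def2-SVP, 6.3 eV.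

Does charge cross between the partners on the way up? Bond orders are Wiberg bond orders in the IAO basis and charges are IAO charges, at B3LYP-D3(BJ)/def2-SVP. Partner A has given up 0.03 e of charge at the transition state, and partner B has taken up 0.03 e of charge at the transition state.

The last question is how far the bonds have come at the saddle point. The two new contacts show a bond order of 0.35 for C6-C2 at the transition state and a bond order of 0.34 for O8-C9. C6-C2 stands at 35% of its change in bond order, and O8-C9 stands at 30% of its change in bond order. On average the two forming bonds stand at 32% of their change in bond order. The blind forecast that the transition state would be central does not hold: the transition state is early.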